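Let us put the step on the board: `C[N+:3]([C-:6](c1cccc(C#N)c1)[CH:8]=[CH2:9])=[CH2:4]>>C[N:3]1[C:6](c2cccc(C#N)c2)=[CH:8][CH2:9][CH2:4]1`. We begin with what sits around the reacting atoms on the left. N3 carries a methyl group, a double bond to the methylene end C4, and a single bond to C6. N3 bears the formal positive charge and C6 the formal negative one. C6 carries two groups: a phenyl ring with a cyano group in the meta position, and the vinyl group C8=C9. C9 is a second methylene end, so the two carbons at the ends of this chain bear only hydrogens, while the methyl group and the cyano-bearing ring stand further in.

As drawn, from left to right, this step is a 1,5-electrocyclisation of a C-vinyl azomethine ylide.

The product on the right is a five-membered ring containing the nitrogen. Going round it, we meet N3, C6, C8, C9 and C4. C4-C9 forms, and that is the one new bond; no bond breaks outright. N3-C4 drops to a single bond, C8-C9 drops to a single bond, and C6-C8 rises to a double bond.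

That leaves us with some open questions. How far apart are the two methylene ends at the transition state, and how far has the new bond come? By bond order is meant the Wiberg bond order in the IAO basis, by charge the IAO charge. The calculation has C4-C9 measuring 2.45 Å at the transition state, with a C4-C9 bond order of 0.41. In the closed ring we find C4-C9 measuring 1.54 Å at the product end of the path. C4-C9 has covered 31% of the way to its product bond order at the transition state. And the three bonds along the chain that change their order? Here we read a C6-C8 bond order of 1.43, an N3-C4 bond order of 1.32 and a C8-C9 bond order of 1.48. Where does that place the saddle point between the two ends of the path? The transition state is early.

Does either methylene end change its charge on the way there? We read a charge of -0.29 e on C4 at the reactant end of the path next to a charge of -0.23 e on C4 at the transition state. At the other end we read a charge of -0.35 e on C9 at the reactant end of the path next to a charge of -0.35 e on C9 at the transition state. Is there any intermediate along the way? The path runs in one stage.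

Now we can ask how high the climb is and where the step ends. What follows is electronic energy at B3LYP-D3(BJ)/def2-SVP in the gas phase wherever nothing else is named, with each barrier counted from the reactant at its lowest located minimum. The calculation arrives at a barrier in electronic energy above the reactant at its lowest located minimum at B3LYP-D3(BJ)/def2-SVP in the gas phase that comes to 11.2 kcal/mol. The step ends with a -37.9 kcal/mol reaction energy in electronic energy between the separate, relaxed molecules of the two sides at B3LYP-D3(BJ)/def2-SVP in the gas phase.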